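`C[N:7]=[N+:6]=[N-:1].CC(=O)N[C:4](C)=[CH2:3]`

The question is what exchanging the acetamido group on C4 for a formyl group does to the barrier when methyl azide adds across the alkene.

The acetamido member is drawn as `C[N:7]=[N+:6]=[N-:1].CC(=O)N[C:4](C)=[CH2:3]>>CC(=O)N[C@:4]1(C)[N:1]=[N:6][N:7](C)[CH2:3]1`, and the formyl member as `C[N:7]=[N+:6]=[N-:1].C[C:4](C=O)=[CH2:3]>>C[N:7]1[N:6]=[N:1][C@:4](C)(C=O)[CH2:3]1`. In both alkenes C3 is a bare methylene end, while C4 carries a methyl group and the group that varies. That group therefore sits directly on an atom that gains a bond. C4 is joined to the amide nitrogen in the acetamido member and to the carbonyl carbon in the formyl member. In the azide, N7 bears the methyl group, N6 is the middle nitrogen with the formal positive charge, and N1 is the terminal nitrogen with the formal negative charge. Two bonds form, N7-C3 and N1-C4, and a ring of five atoms closes. As drawn, C3-C4 drops to a single bond, and N7-N6 drops to a single bond as well.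

The forecaster mistook N1 for the nucleophilic end of the azide and N7 for the electrophilic end, though in an azide the substituted nitrogen is the nucleophilic end and the terminal nitrogen the electrophilic one. It reasoned that the amide nitrogen would push electron density onto C3 and that C4 could bear positive character. From its mistaken view of the azide, the forecaster expected the pairing of C3 with N7 and C4 with N1 to be matched in the acetamido member. The forecaster judged that C3 would be the electrophilic site in the formyl member and, from the same mistaken view of the azide, that both pairings would be mismatched. The forecaster expected the acetamido member to have the lower barrier, and expected a definite gap between the two.

Energies are given in electronic energy at ωB97M-V/def2-TZVP//B3LYP-D3(BJ)/def2-SVP in the gas phase and a barrier is counted from the complex of the two partners, unless something else is named. The blind forecast that the acetamido member would have the lower barrier does not hold: the barrier in electronic energy above the complex of the two partners at ωB97M-V/def2-TZVP//B3LYP-D3(BJ)/def2-SVP in the gas phase for the formyl member, 20.3 kcal/mol, is lower than that for the acetamido member, 25.8 kcal/mol. As for the size of the gap, the blind forecast of 4.0 kcal/mol for the gap by which the acetamido member would lie below the other, both barriers taken in electronic energy above the complex of the two partners at ωB97M-V/def2-TZVP//B3LYP-D3(BJ)/def2-SVP in the gas phase, came out 9.5 kcal/mol too large. Between the two members, the barrier in electronic energy above the complex of the two partners at ωB97M-V/def2-TZVP//B3LYP-D3(BJ)/def2-SVP in the gas phase of the acetamido member lies 5.5 kcal/mol above that of the formyl member.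

Now the two transition states, where bond orders are Wiberg bond orders in the IAO basis and charges are IAO charges, at B3LYP-D3(BJ)/def2-SVP. In both members the reacting atoms form a ring of five atoms at the transition state, and at the transition state of the formyl member the carbonyl group is turned s-cis to the reacting C3-C4 double bond. The transition state is early in both members.

The varied group stands on C4. The next bond to ask about is N1-C4. In the acetamido member, N1-C4 stands at 32% of its change in bond order at the transition state of the acetamido member, and in the formyl member, N1-C4 stands at 27% of its change in bond order at the transition state of the formyl member. Turning to N7-C3, the two members are about the same in the share of its change in bond order that N7-C3 has made and the charge on N7, all at the transition state.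

The charges on the two atoms of N1-C4 come next. The charge on C4 at the transition state of the acetamido member, 0.09 e, is more positive than that at the transition state of the formyl member, -0.07 e, and the charge on N1 at the transition state of the acetamido member, -0.21 e, is more negative than that at the transition state of the formyl member, -0.15 e.

At the end of the path, the reaction energy in electronic energy between the minima at the two ends of the path at ωB97M-V/def2-TZVP//B3LYP-D3(BJ)/def2-SVP in the gas phase for the formyl member, -25.6 kcal/mol, and that for the acetamido member, -26.4 kcal/mol, are about the same.

One reacting carbon remains, the methylene end C3. The charge on C3 at the transition state of the formyl member, -0.21 e, is more positive than that at the transition state of the acetamido member, -0.28 e.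

Does the charge on C3 at the transition state go along with the barrier here?

In this pair the lower barrier in electronic energy above the complex of the two partners at ωB97M-V/def2-TZVP//B3LYP-D3(BJ)/def2-SVP in the gas phase goes with the less negative charge on C3 at the transition state.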